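The step as drawn, with labels on the reacting atoms, is `c1(c(N2C(C(=C(C)C)OC2=O)=O)cc(c(Cl)c1)OC[C:6]#[CH:5])Cl.[N+:7](=[N-:4])=[N:8]Cc1ccc(F)cc1>>Clc1cc(c(OC[c:6]2[cH:5][n:8]([n:7][n:4]2)Cc2ccc(F)cc2)cc1N1C(C(=C(C)C)OC1=O)=O)Cl`. In the substrate, C5 is the terminal alkyne carbon and bears the hydrogen. C6 is the internal alkyne carbon, joined to the methylene group that carries the ether oxygen. In the fluorobenzyl azide, N8 bears the benzylic carbon, N7 is the central nitrogen and N4 is the terminal one. C5-N8 and C6-N4 are new bonds in the product. The product carries a five-membered triazole ring, and the rest of the substrate, with its two chlorines on the aryl ring, is drawn unchanged.

The reaction is a cycloaddition of an azide to a terminal alkyne that gives the 1,4-triazole.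

What height of barrier would these structures suggest to a reader with no calculation at hand? The forecaster was given the structures, the changing bonds, the method and what was asked, and no number. The forecaster expected the alkyne to be only weakly activated. The propargylic oxygen should make it slightly electron-poor by induction. The forecaster judged the remaining substituents on the substrate too distant to change the barrier greatly. The fluorobenzyl group should behave like a simple alkyl group. The forecaster concluded that the barrier would mainly reflect the cost of bending the azide and the alkyne. The forecaster thought that some attraction between the fluorobenzyl ring and the aryl ring would be lost at the transition state, and that this would add slightly to the barrier.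

What lengths would the forming bonds have? The forecaster pictured an early and moderately asynchronous transition state. The forecaster reasoned that the bond to the substituted nitrogen should run ahead of the bond to the terminal nitrogen. The forecaster reasoned too that the terminal carbon C5 would allow a close approach, whereas C6 would carry the substituent. The forecaster therefore expected C5-N8 to be the shorter of the two forming bonds and C6-N4 the longer.

How large is the barrier, then? Numbers mean gas-phase electronic energy, measured from the partners' complex. Energies and geometries come from a neural network potential named OrbMol v2. The potential was trained to match ωB97M-V with def2-TZVPD. A small network trained on related steps at the potential's target DFT level corrected geometries and energies alike. For this step the calculation shows a barrier that comes to 24.5 kcal/mol. The blind forecast of 23.0 kcal/mol for the barrier ended up 1.5 kcal/mol too low. The barrier counts from one arrangement and conformer of the partners, and a lower one is not ruled out.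

And what lies on the far side of the saddle point? The two sides of the step differ by a -73.8 kcal/mol reaction energy from the first minimum to the last.

What does the bonding look like at the transition state? GFN2-xTB gave the Wiberg bond orders and the charges. The new bonds show a bond order of 0.30 for C5-N8 at the transition state and a bond order of 0.25 for C6-N4. Within the alkyne and the azide, the computed structure shows a bond order of 2.57 for C5-C6, a bond order of 1.46 for N8-N7 and a bond order of 2.13 for N7-N4.

What remains is the question of the lengths. The finished ring has C5-N8 at 1.34 Å at the path's product end and C6-N4 at 1.36 Å at the end of the path. The computed saddle point has C5-N8 measuring 2.05 Å. The guess of 2.11 Å for C5-N8 ended up 0.06 Å too long. Its other new bond appears as C6-N4 at 2.23 Å at the saddle. The forecast of 2.27 Å for C6-N4 came out 0.04 Å too long.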